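Bonds to make in `[CH:2]#[N+:8][CH2-:3].C[C:1]1=[CH:9]C1>>C[C@@:1]12C[C@@H:9]1[CH:2]=[N:8][CH2:3]2`: C2-C9 and C3-C1, with none to break outright. As drawn, from left to right, this step is a 1,3-dipolar cycloaddition of a nitrile ylide to an alkene.

Taking the molecules in turn. The ylide `[CH:2]#[N+:8][CH2-:3]` is a chain of three heavy atoms, C2, N8 and C3. C2 is the terminal carbon, carrying one hydrogen and triple-bonded to N8. N8 carries the formal plus charge and bears no hydrogen. C3 is a methylene end with the formal minus charge, single-bonded to N8. Hydrogens are the sole substituents on the two carbon ends of this chain.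

The alkene `C[C:1]1=[CH:9]C1` is a cyclopropene: a three-membered ring of C1, C9 and one unlabelled methylene carbon, with the ring double bond between C1 and C9. C1 bears a methyl group and no hydrogen; C9 bears one hydrogen.

The pairing as drawn joins the triple-bonded end C2 to C9, the carbon with the hydrogen, and the methylene end C3 to C1, the carbon with the methyl group. Then C9-C1 drops to a single bond.

The product `C[C@:1]12[CH2:3][N:8]=[CH:2][C@H:9]1C2` has a new five-membered ring of C1, C9, C2, N8 and C3, which shares C9-C1 with the three-membered ring. A double bond joins C2 to N8 and the formal charges are gone. C1 is now a quaternary carbon, C9 still bears its hydrogen, and both carry a stereo mark as drawn.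

Barriers from the separated molecules, in electronic energy, in the gas phase, on geometries optimised at B3LYP-D3(BJ)/def2-SVP. This step's barrier reads 2.9 kcal/mol at B3LYP-D3(BJ)/def2-SVP and 4.5 kcal/mol at B3LYP-D3(BJ)/def2-TZVP, a move by +1.6 kcal/mol. Among the 102 steps of its class computed alike the median move is +1.8 kcal/mol; between +1.4 kcal/mol and +2.2 kcal/mol lie eight of ten: this step lies inside that span. A next step of this class computed alike: its barrier at B3LYP-D3(BJ)/def2-SVP plus the class's median, give or take 0.4 kcal/mol, is what to expect at B3LYP-D3(BJ)/def2-TZVP: it held in eight of ten or more of these steps. Held against this step: the sum, 4.7 kcal/mol, lies 0.2 kcal/mol from the barrier at B3LYP-D3(BJ)/def2-TZVP, 4.5 kcal/mol: inside the allowance.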